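`CC(=O)[N-:5][N+:6](C)=[CH2:1].O=[N+]([O-])[CH:7]=[CH2:3]`

The question is which bonds are new and which change when the two molecules of this step join, and how far apart its reaction energy lies in two kinds of energy. As drawn, an acetyl group sits on N5, a methyl group on N6 and a nitro group on C7, in `CC(=O)[N-:5][N+:6](C)=[CH2:1].O=[N+]([O-])[CH:7]=[CH2:3]>>CC(=O)[N:5]1[N:6](C)[CH2:1][C@H:7]([N+](=O)[O-])[CH2:3]1`. As drawn, from left to right, this step is a 1,3-dipolar cycloaddition of an azomethine imine to an alkene.

On the left stand two molecules, the azomethine imine `[CH2:1]=[N+:6](C)[N-:5]C(C)=O` and the alkene `[CH2:3]=[CH:7][N+](=O)[O-]`. In the azomethine imine, N6 bears a formal positive charge and N5, the nitrogen with the acetyl group, a formal negative charge, and a double bond joins N6 to the methylene carbon C1. In the alkene, a double bond joins C7 to the methylene carbon C3. On the right stands one molecule, `CC(=O)N1C[C@@H]([N+](=O)[O-])CN1C`, a five-membered ring with its two nitrogens adjacent.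

Two bonds form. C1-C7 joins the methylene end of the azomethine imine to the nitro-bearing carbon of the alkene, and N5-C3 joins the acetyl-bearing nitrogen to the alkene's methylene end. C1-N6 drops to a single bond. C7-C3 drops to a single bond. The formal charges on N5 and N6 are gone from the drawing of the product, where both nitrogens are neutral. C7 is drawn there as a stereocentre, with one configuration written. In this class two molecules become one; everything here is at B3LYP-D3(BJ)/def2-SVP in the gas phase, the geometries and harmonic frequencies too; a reaction energy here is the product side's energy less the reactant side's, taken between the separate, relaxed molecules of the two sides. For this step the calculation gives a reaction energy of -47.7 kcal/mol in electronic energy and of -43.0 kcal/mol with zero-point energy: its correction is +4.7 kcal/mol. Joining two molecules into one turns part of their free motion into vibrations; each vibration holds zero-point energy even at absolute zero, and the product side carries more of that energy. For the 22,029 computed steps of whatever class in which two molecules become one, the largest with 28 non-hydrogen atoms, +4.5 kcal/mol is the median correction, and from +3.4 kcal/mol to +5.6 kcal/mol lie four in five; so a step of no known class is estimated by its electronic reaction energy plus 4.5 kcal/mol, with 1.1 kcal/mol as the margin. That count is mostly of cycloadditions, though, and a whole class of any kind can lie outside its margin. Set apart as this class, 238 counted steps show a median correction of +4.7 kcal/mol, with +4.3 kcal/mol to +5.1 kcal/mol for four in five; the step told here stands inside that range. For a further step of the class: add 4.7 kcal/mol to its electronic reaction energy to obtain the one with zero-point energy; margin 0.4 kcal/mol (how far that range reaches from its median); the margins told here describe the correction's spread, not the reaction energy's accuracy. The coarser rule, worked on this step, gives -43.2 kcal/mol where the calculation has -43.0 kcal/mol: 0.2 kcal/mol apart, inside the coarser rule's margin of 1.1 kcal/mol. The class's rule on this step: -47.7 kcal/mol plus 4.7 kcal/mol gives -43.0 kcal/mol, which is the computed value to the tenth; of the two the class's rule lands nearer.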